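A: The forecaster saw the structures, the bonds that change, the level and the medium, and it saw no number of the calculation. The reaction as drawn is `C[C:1](C)([SiH3:4])[C:9]#[N:7]>>C[C:1](C)=[C:9]=[N:7][SiH3:4]`.

B: What can be read off those structures?

A: As drawn, from left to right, this step is a 1,3 shift of silicon from carbon to nitrogen in alpha-silyl nitriles.

A: On the left, C1 carries two methyl groups, the silyl group and the cyano group. On the right, the silyl group stands on N7, and C9 is doubly bonded to both C1 and N7. So Si4-N7 forms and Si4-C1 breaks, while C1-C9 rises to a double bond and C9-N7 goes from triple to double as drawn.

B: What shape did the forecaster give the saddle point?

A: The forecaster pictured silicon bridging C1 and N7 in a hypervalent-like fashion. Silicon was thought to tolerate such expanded coordination well.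

B: And what did it expect the climb to cost?

A: The forecaster reasoned that the linear cyano group must bend toward silicon, and that this bending would be the main cost of the barrier. The forecaster expected the two methyl groups on C1 to help by stabilising the developing double bond to C9. The forecaster judged the migration costly but accessible.

B: What did it expect for the two bonds that silicon changes?

A: Si4-C1 should be clearly stretched beyond a normal single bond at the saddle point, and Si4-N7 should still be longer than in the product. The forecaster concluded that both bonds would be equally far along, and that the transition state would sit near the middle of the path.

B: Now the calculation. How high is the step?

A: The level is ωB97M-V/def2-TZVP//B3LYP-D3(BJ)/def2-SVP in the gas phase, the energies are given in free energy (low modes after Grimme, 1 M) and a barrier is counted from the reactant at its lowest located minimum, unless something else is named. For the step as a whole, the calculation has an 8.0 kcal/mol reaction energy between the reactant and the product, each at its lowest located minimum, in free energy (low modes after Grimme, 1 M) at ωB97M-V/def2-TZVP//B3LYP-D3(BJ)/def2-SVP in the gas phase. The saddle point stands at a barrier of 50.0 kcal/mol above the reactant at its lowest located minimum, in free energy (low modes after Grimme, 1 M) at ωB97M-V/def2-TZVP//B3LYP-D3(BJ)/def2-SVP in the gas phase. The blind forecast of 31.0 kcal/mol for the barrier in free energy (low modes after Grimme, 1 M) above the reactant at its lowest located minimum at ωB97M-V/def2-TZVP//B3LYP-D3(BJ)/def2-SVP in the gas phase came out 19.0 kcal/mol too low.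

B: Take the bond that breaks. What are its lengths?

A: The path starts with Si4-C1 measuring 1.93 Å at the reactant end of the path and reaches Si4-C1 measuring 2.42 Å at the transition state. The forecast of 2.35 Å for Si4-C1 came out 0.07 Å too short, which counts as a hit.

B: And the bond that forms?

A: The path ends with Si4-N7 measuring 1.75 Å at the product end of the path. The optimised saddle point has Si4-N7 measuring 2.17 Å at the transition state. The forecast of 2.05 Å for Si4-N7 came out 0.12 Å too short, which counts as a hit.

B: Where does that leave the saddle point along the path? How far have the bonds come, and what happens to the charges?

A: Here, by bond order is meant the Wiberg bond order in the IAO basis, by charge the IAO charge, at B3LYP-D3(BJ)/def2-SVP. On silicon the path runs from a charge of 0.64 e on Si4 at the reactant end of the path to a charge of 0.84 e on Si4 at the transition state. On nitrogen it runs from a charge of -0.25 e on N7 at the reactant end of the path to a charge of -0.38 e on N7 at the transition state. The saddle point has Si4-N7 with a bond order of 0.25 and Si4-C1 with a bond order of 0.24. The frame between them has C1-C9 with a bond order of 1.30 and C9-N7 with a bond order of 2.26. Si4-N7 has covered 27% of the way to its product bond order, and Si4-C1 has covered 75% of the way to its product bond order. By this measure, the blind forecast that both bonds would be equally far along does not hold: the breaking of Si4-C1 is ahead. The two forming and breaking bonds have made 51% of their change in bond order on average, and the calculation has a synchronicity of 0.53 at the transition state. The blind forecast that the transition state would be central holds: the saddle point is central.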